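Let us start with what you can read straight off the drawing: `C[c:11]1[n:3][n:7][cH:10][n:1][n:9]1.C[C:8](CO)=[CH2:5]>>C[C@@:11]12[N:3]=[N:7][C@@H:10]([N:1]=[N:9]1)[C@@:8](C)(CO)[CH2:5]2`. The left partner is a six-membered ring of four nitrogens and two carbons. Look at those two carbons. C11 carries a methyl group, C10 carries a hydrogen, and each of them sits between two ring nitrogens: N3 and N9 beside C11, N7 and N1 beside C10. Now the alkene. C5 is a bare methylene end, and C8 carries a methyl group and a hydroxymethyl group.

What must happen to these atoms? Two new bonds form, C11-C5 and C10-C8, so C5 and C8 end up as a bridge across the ring. C5-C8 drops to a single bond. N3-N7 and N9-N1 rise to double bonds, and the four ring bonds at C11 and C10 drop to single bonds. You can check this by counting in the right-hand structure: C11 and C10 each hold four neighbours, and C8 has four carbon neighbours. As drawn, from left to right, this step is a Diels-Alder reaction of an azine with an alkene.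

What would a forecaster say who had these structures and no number? The forecaster reasoned that both new carbon-carbon bonds would form through one transition state with no intermediate. It expected a path of one stage. Would one of the two bonds change before the other? The forecaster reasoned that C5 would be the nucleophilic end of the alkene, since positive charge building at C8 would be stabilized by the methyl and hydroxymethyl groups. It argued that C11-C5 would join that end to a ring carbon and create no quaternary centre. It judged that C10-C8 would have to be made at a tertiary carbon that turns quaternary. It concluded that C11-C5 should change before C10-C8. And how high a barrier should you guess? The forecaster thought the alkyl groups on the alkene should lower the barrier. It thought the methyl group on the ring and the demand at C8 should raise it. The forecaster expected a transition state at intermediate bond formation, neither early nor late: a central one.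

Now turn to the calculation and follow the atoms from the reactant end. Energies are given in electronic energy at B3LYP-D3(BJ)/def2-SVP in the gas phase, unless something else is named, and a barrier is counted from the complex of the two partners. By bond order is meant the Wiberg bond order in the IAO basis. Keep your eye on two distances from here on, C11-C5 and C10-C8, the gaps between the two partners. 1% into the stretch of the path in which the bonds change, the electronic energy at B3LYP-D3(BJ)/def2-SVP in the gas phase stands at 5.6 kcal/mol above the complex of the two partners; C11-C5 is 2.63 Å long (bond order 0.06), C10-C8 is 2.71 Å long (0.05).

Next, where does the top of the climb sit? The transition state lies at 53% of the stretch of the path in which the bonds change. And how high is it? The climb comes out as a barrier of 15.4 kcal/mol in electronic energy above the complex of the two partners at B3LYP-D3(BJ)/def2-SVP in the gas phase, next to a barrier of 17.9 kcal/mol in electronic energy above the complex of the two partners at ωB97M-V/def2-TZVP//B3LYP-D3(BJ)/def2-SVP in the gas phase. On the height, the blind forecast of 22.0 kcal/mol for the barrier in electronic energy above the complex of the two partners at B3LYP-D3(BJ)/def2-SVP in the gas phase came out 6.6 kcal/mol too high. Now for the place of the saddle point on the path. The blind forecast that the transition state would be central does not hold: judged by how far the bond changes have come, the transition state is early. As for the sequence, the forecast that C11-C5 would change before C10-C8 along the path has the numbers leaning in its favour: they put C11-C5 ahead, though not by enough on every measure for a firm call. And the shape of the path as a whole? The forecast that the path would run in one stage holds: the path has a single stage.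

Then look at the same two distances on the other side of the saddle point. 73% into the stretch of the path in which the bonds change, the electronic energy at B3LYP-D3(BJ)/def2-SVP in the gas phase stands at 9.4 kcal/mol above the complex of the two partners; C11-C5 is 1.88 Å long (bond order 0.68), C10-C8 is 1.99 Å long (0.58). The point at 73% of that stretch is not the path's end: its energy stands 23.6 kcal/mol above the minimum at the product end of the path. The calculation finds a -14.2 kcal/mol reaction energy in electronic energy between the minima at the two ends of the path at B3LYP-D3(BJ)/def2-SVP in the gas phase. For steps of this kind the more reliable ωB97M-V/def2-TZVP puts the reaction energy about 6 kcal/mol lower than B3LYP-D3(BJ)/def2-SVP does, which would make it about -20 kcal/mol for this step.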